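`C[N+:4]([B-:3](F)(F)[CH2:9][C:1](c1cccc(C#N)c1)=[CH2:5])=[CH2:6]>>C[N:4]([B:3](F)F)[CH2:6][CH2:5][C:1](c1cccc(C#N)c1)=[CH2:9]`

`CC(=O)OC[C:1](=[CH2:5])[CH2:9][B-:3](F)(F)[N+:4](C)=[CH2:6]>>CC(=O)OC[C:1]([CH2:5][CH2:6][N:4](C)[B:3](F)F)=[CH2:9]`

The two reactions drawn here belong to one class: read from left to right, each is a transfer of the allyl group from boron to the imine carbon within the adduct of an allylborane with an imine, over a ring of six, giving an aminoborane.

One group changes between the two structures, and the rest is drawn alike: the 3-cyanophenyl member has a 3-cyanophenyl ring on C1, and the acetoxymethyl member has an acetoxymethyl group on C1. In the 3-cyanophenyl member a ring carbon is bonded directly to C1, with the cyano group meta to that carbon. In the acetoxymethyl member a methylene carbon links C1 to the oxygen of an acetate ester.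

Each reactant is one molecule with boron and nitrogen bonded to each other. B3 holds two fluorines and the allyl unit, attached through C9, and has a formal negative charge. N4 holds a methyl group and a double bond to the methylene carbon C6, and has a formal positive charge. The allyl unit runs from C9 through C1 to the methylene carbon C5, with a double bond between C1 and C5.

In both reactions the C5-C6 bond forms and the C9-B3 bond breaks. In the same step C1-C5 drops to a single bond, C1-C9 rises to a double bond and N4-C6 drops to a single bond. The changed group stands on C1, the middle atom of the allyl unit, which keeps its three neighbours. C1 is next to C5, which gains a bond, and next to C9, which loses one.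

In each product N4 holds the methyl group, B3 with its two fluorines, and C6. A chain runs from C6 through C5 to C1, and C1 holds the changed group and a double bond to the methylene carbon C9. N4 and B3 have no formal charge there.

Both members' barriers are counted from the reactant at its lowest located minimum; at 1.0 kcal/mol or less a gap counts as too close to call; each structure is the one optimised at B3LYP-D3(BJ)/def2-SVP, whatever the level of its energy; the numbers compared are electronic energies in the gas phase.

At B3LYP-D3(BJ)/def2-SVP the calculation gives 4.7 kcal/mol for the 3-cyanophenyl member and 6.4 kcal/mol for the acetoxymethyl member; between the two lies a gap of 1.7 kcal/mol, the 3-cyanophenyl member being the lower.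

For the 3-cyanophenyl member the barrier at ωB97M-V/def2-TZVP is 8.9 kcal/mol, for the acetoxymethyl member it is 9.4 kcal/mol; the gap, 0.5 kcal/mol, is too close to call.

From B3LYP-D3(BJ)/def2-SVP to ωB97M-V/def2-TZVP the 3-cyanophenyl member's barrier moves by +4.2 kcal/mol and the acetoxymethyl member's by +3.0 kcal/mol; taken as the acetoxymethyl member's barrier less the 3-cyanophenyl member's, the gap is +1.7 kcal/mol at B3LYP-D3(BJ)/def2-SVP and +0.5 kcal/mol at ωB97M-V/def2-TZVP, a move of 1.2 kcal/mol.

With 182 pairs of 134 reactions of this class counted, the sizes of the moves have these medians: 4.0 kcal/mol for a barrier, 0.5 kcal/mol for a gap; for eight of ten gaps the move is 0.9 kcal/mol or less; of the 117 pairs with a called gap at B3LYP-D3(BJ)/def2-SVP the order is the same at ωB97M-V/def2-TZVP for 112, the other way round for none and too close to call for 5; this pair is one of those counted.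

Should a further pair of this class come up, what the gap is at B3LYP-D3(BJ)/def2-SVP serves as the estimate at ωB97M-V/def2-TZVP, and eight of ten stay within 0.9 kcal/mol of that; a barrier by itself moves by 4.0 kcal/mol in the median, at least twice as far as a gap (0.5 kcal/mol); these numbers leave aside how near either level comes to the truth.

The gap of this pair moves by 1.2 kcal/mol, which lies beyond the 0.9 kcal/mol that covers eight cases of ten; the pair's order, called at B3LYP-D3(BJ)/def2-SVP, comes too close to call at ωB97M-V/def2-TZVP.

How often such an estimate holds was counted on some computed cases of the class; for further cases it may hold less often.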